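`C=C/[CH:3]=[N+:8](/C)[CH2-:5].C[C:4]#[C:2]C(F)F`

Two bonds to make, C3-C4 and C5-C2, in `C=C/[CH:3]=[N+:8](/C)[CH2-:5].C[C:4]#[C:2]C(F)F>>C=C[C@@H:3]1[N:8](C)[CH2:5][C:2](C(F)F)=[C:4]1C`. No bond in the drawing is lost outright. C3-N8 drops to a single bond: it is drawn double on the left, with the formal plus on N8. C4-C2 is drawn triple on the left and double on the right.

The step drawn here, read from left to right, is a 1,3-dipolar cycloaddition of an azomethine ylide to an alkyne.

Reading the left side: in `C=C/[CH:3]=[N+:8](\[CH2-:5])C`, C3 carries the vinyl group and one hydrogen, N8 carries a methyl group, and C5 is a methylene end with the formal minus. In `C[C:4]#[C:2]C(F)F`, C4 carries a methyl group and C2 the difluoromethyl group. Note to self, keep the pairs straight: each carbon of the triple bond gets one new neighbour, C4 pairs with C3 at the vinyl-bearing end, and C2 pairs with C5 at the methylene end. On the right, N8 stays joined to both C3 and C5, and `C=C[C@H:3]1[C:4](C)=[C:2](C(F)F)[CH2:5][N:8]1C` holds a ring of five atoms: N8, C3, C4, C2 and C5. C4 keeps its methyl group and C2 its difluoromethyl group, now as the two ends of the ring's double bond.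

Ground rules for these notes: what follows is electronic energy at B3LYP-D3(BJ)/def2-SVP in the gas phase, with each barrier counted from the complex of the two partners, wherever nothing else is named. By bond order is meant the Wiberg bond order in the IAO basis.

Where does the transition state lie on the way from the two partners to the ring? The transition state lies at 29% of the stretch of the path in which the bonds change. Judged by how far the bond changes have come at the transition state, 20% on average (under 40% early, over 60% late), the transition state is early; the per cent of the stretch says where it lies on the way, which is another measure. The path has a single stage.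

The atom pairs to watch are C3 with C4 and C5 with C2. What lengths and bond orders do they have at that spot, and what energy goes with them? The point at 29% of the stretch of the path in which the bonds change has an electronic energy at B3LYP-D3(BJ)/def2-SVP in the gas phase of 5.2 kcal/mol above the complex of the two partners, with 2.65 Å for C3-C4 (bond order 0.16), 2.32 Å for C5-C2 (0.25).

How high is the barrier? The climb comes out as a barrier of 5.2 kcal/mol at B3LYP-D3(BJ)/def2-SVP in the gas phase, in electronic energy, above the complex of the two partners. Right beside it stands a barrier of 5.7 kcal/mol at ωB97M-V/def2-TZVP//B3LYP-D3(BJ)/def2-SVP in the gas phase, in electronic energy, above the complex of the two partners.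

C3-N8 and C4-C2 stay on my list of drawn changes, next to the two new bonds.

Further along the path, what lengths do C3-C4 and C5-C2 show, and what energy goes with them? The point at 98% of the stretch of the path in which the bonds change has an electronic energy at B3LYP-D3(BJ)/def2-SVP in the gas phase of 50.0 kcal/mol below the complex of the two partners, with 1.61 Å for C3-C4 (bond order 0.92), 1.55 Å for C5-C2 (0.96). The point at 98% of that stretch is not the path's end: its energy stands 19.3 kcal/mol above the minimum at the product end of the path. The step as a whole carries a -69.3 kcal/mol reaction energy at B3LYP-D3(BJ)/def2-SVP in the gas phase, in electronic energy, between the minima at the two ends of the path.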